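Let us start with what the forecaster could see, and what not. It had the two drawn structures, the list of bonds that change, and the method; of the calculated numbers it had nothing. We put the reactant on the board, `C/[CH:5]=[C:3](\[OH:9])[CH:4]=O`, and next to it the product, `[H]/[O+:9]=[C-:3]/[CH:5](C)[CH:4]=O`.

We read the drawing together. C3 and C5 are joined by a double bond. C3 carries the hydroxyl oxygen O9 and the formyl carbon C4, and C5 carries the methyl group. In the step C3-C4 breaks and C4-C5 forms, so the formyl group moves from one end of the double bond to the other. In the product C3 is bonded only to O9 and C5, and it is drawn with a formal negative charge against a formal positive charge on O9, with C3-O9 now a double bond. C5 ends up saturated, holding the methyl group, the formyl group and C3.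

Now the reasoning. The forecaster thought about the step backwards. It reasoned that a formyl group next to such a carbon should migrate back with ease, so the return barrier was expected to be low. The forecaster judged the product to be much less stable than the conjugated reactant. The forward barrier was expected to be the energy gap between the two ends plus that low return barrier. The forecaster inferred that the transition state should look like the product, because the step was thought to cost so much energy. It pictured C4 bridging C3 and C5, with the new bond expected to be already short and the old bond expected to be strongly stretched. The transition state was expected to be late.

We turn to the calculation, geometry before energy. The three carbons C3, C4 and C5 make up a ring at the saddle point, with O9 outside it, and the path has a single stage. The optimised saddle point has a single imaginary frequency of 421i cm-1. For the new bond the optimised structure shows a C4-C5 distance of 1.68 Å at the transition state, on its way to a C4-C5 distance of 1.53 Å at the product end of the path. The blind forecast of 1.75 Å for C4-C5 at the transition state is 0.07 Å longer than the calculated value and counts as a hit. The old bond starts from a C3-C4 distance of 1.47 Å at the reactant end of the path, and at the saddle point we find a C3-C4 distance of 1.84 Å at the transition state. On this distance, the forecast of 2.15 Å for C3-C4 is 0.31 Å longer than the calculated value.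

How far have the two bonds come in electronic terms? A word on definitions before we go on: bond orders are Wiberg bond orders in the IAO basis and charges are IAO charges, at B3LYP-D3(BJ)/def2-SVP. In these terms C4-C5 has made 69% of its change in bond order at the transition state, and C3-C4 has made 56% of its change in bond order. As for the pair, on average the two forming and breaking bonds stand at 62% of their change in bond order. Where does that place the saddle point on the path? The blind forecast that the transition state would be late holds: the transition state is late.

What is left is the height of the climb. For the energies, the level is M06-2X/def2-TZVP//B3LYP-D3(BJ)/def2-SVP in the gas phase and the energies are given in electronic energy, unless something else is named; a barrier is counted from the minimum at the reactant end of the path. Between the two drawn structures the computed profile has a reaction energy of 52.9 kcal/mol in electronic energy between the minima at the two ends of the path at M06-2X/def2-TZVP//B3LYP-D3(BJ)/def2-SVP in the gas phase. The top of the path corresponds to a barrier of 65.2 kcal/mol in electronic energy above the minimum at the reactant end of the path at M06-2X/def2-TZVP//B3LYP-D3(BJ)/def2-SVP in the gas phase. The blind forecast of 65.0 kcal/mol for the barrier in electronic energy above the minimum at the reactant end of the path at M06-2X/def2-TZVP//B3LYP-D3(BJ)/def2-SVP in the gas phase lies 0.2 kcal/mol under the calculated value and counts as a hit.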